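The bonds to be made in `COC(=O)[C:9](=[CH2:6])/[CH:2]=[CH:7]/COC/[CH:5]=[CH:3]/C>>COC(=O)[C:9]1=[CH:2][C@@H:7]2COC[C@@H:5]2[C@@H:3](C)[CH2:6]1` are C6-C3 and C7-C5, and none has to be broken outright. As drawn, from left to right, this step is an intramolecular Diels-Alder reaction. The reactant `[CH2:6]=[C:9](/[CH:2]=[CH:7]/COC/[CH:5]=[CH:3]/C)C(=O)OC` is one open chain that holds both reacting units: the diene runs over C6, C9, C2 and C7, and the dienophile is the C3-C5 double bond. C6 is a methylene end, C9 carries the methyl ester group, and C2 carries one hydrogen. C7 carries the tether, a methylene, an ether oxygen and another methylene, which ends at C5. C3 carries a methyl group and one hydrogen. The C2-C7 and C3-C5 double bonds are both drawn trans. C6-C9, C2-C7 and C3-C5 each drop to a single bond, and C9-C2 rises to a double bond. The product `COC(=O)[C:9]1=[CH:2][C@@H:7]2COC[C@@H:5]2[C@@H:3](C)[CH2:6]1` has a new six-membered carbocycle of C9, C2, C7, C5, C3 and C6, and C7-C5 also closes a five-membered ring through the tether, with oxygen as its one heteroatom. Measured from the reactant at its lowest located minimum, the two barriers share one level, B3LYP-D3(BJ)/def2-SVP in the gas phase, which also gave geometries and harmonic frequencies; in this class one molecule passes through the saddle point. Zero-point energy is what a molecule's vibrations keep at absolute zero; a barrier takes in its change from starting point to saddle point. This step's barrier is 19.5 kcal/mol in electronic energy and 20.4 kcal/mol with zero-point energy: a correction of +0.9 kcal/mol. 338 steps of the class are counted: their median correction is +0.8 kcal/mol, and four of five run from +0.4 kcal/mol to +1.1 kcal/mol; this step's correction lies inside that range. Adding 0.8 kcal/mol to the electronic barrier of each of these steps gave the one with zero-point energy to within 0.4 kcal/mol in at least four cases in five: the margin to keep. Here: 19.5 kcal/mol plus 0.8 kcal/mol makes 20.3 kcal/mol, against 20.4 kcal/mol computed: 0.1 kcal/mol apart, inside the margin.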